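Take this step and read it from the drawing: `C[C:3](=O)[N:5](C)[CH2:8][C:6](N)=O>>C[N:5]=[CH2:8].C[C:3](=O)[C:6](N)=O`. A carbon-carbon bond forms, a carbon-carbon bond breaks, a carbon-nitrogen bond breaks and a carbon-nitrogen single bond becomes a double bond: this step and the other members of its class, steps that start from one molecule, taken from two public data sets and computed anew, share this pattern of bonds. In the steps of one class the same bonds change and the same ones share an atom; the members have at most 10 non-hydrogen atoms.

What sits at the reacting atoms? C3 is the carbonyl carbon of an acetyl group: it bears a methyl group and a doubly bonded oxygen, and its third neighbour is N5. N5 is the nitrogen of a tertiary amide, and beside C3 it carries a methyl group and the methylene carbon C8. C8 has two hydrogens and links N5 to C6. And C6? It is the carbonyl carbon of a primary amide group, with its oxygen and its amino group. You have one molecule with two amide groups, and the reacting atoms run along a chain: C3, N5, C8, C6.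

Which bonds change? C3-C6 forms, a new bond between the two carbonyl carbons. C8-C6 breaks, N5-C3 breaks, and C8-N5 rises to a double bond. At the saddle point C3, N5, C8 and C6 form a ring of four atoms. What do you have at the end? Two molecules. One is the imine `[CH2:8]=[N:5]C`, in which N5 bears its methyl group and a double bond to C8, and C8 is a methylene end. The other is `C[C:3](=O)[C:6](N)=O`, in which the new C3-C6 bond joins the ketone carbon C3 to the amide carbon C6.

The two barriers are taken from the minimum at the reactant end of the path; one level serves throughout, B3LYP-D3(BJ)/def2-SVP, for geometries and harmonic frequencies too; free energies are for an ideal gas at 1 atm, 298.15 K; in this class one molecule passes through the saddle point. Zero-point energy, thermal enthalpy and entropy all change on the way up; the first two changes, and minus the temperature times the third, make the electronic barrier a free energy of activation. For this step the calculation gives 91.3 kcal/mol in electronic energy and 88.5 kcal/mol in free energy: its correction is -2.8 kcal/mol. 151 of this class's steps give a median correction of -3.0 kcal/mol; their middle four fifths span -4.1 kcal/mol to -1.5 kcal/mol; the step told here lies inside that range. Taking 3.0 kcal/mol off the electronic barrier of each of these steps gave the one in free energy to within 1.5 kcal/mol in at least four cases in five: the margin to keep. Here: 88.3 kcal/mol with the median correction, 88.5 kcal/mol by the calculation: 0.2 kcal/mol apart, inside the margin.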